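We begin at the reactant end of the path, with the whole step written out on the board: `N#CC[N:3]=[N+:6]=[N-:7].Fc1ccc(C[C:8]#[CH:4])cc1>>N#CC[n:3]1[n:6][n:7][c:8](Cc2ccc(F)cc2)[cH:4]1`. On the left stand two separate molecules. The azide `N#CC[N:3]=[N+:6]=[N-:7]` is a chain of three nitrogens, N3, N6 and N7. N3 carries a methylene group, and that methylene carries the cyano group. N6 in the middle has a formal plus charge, and N7 at the end of the chain has a formal minus charge. The other partner, `[CH:4]#[C:8]Cc1ccc(F)cc1`, has its triple bond between C8 and C4. C4 is the terminal carbon and carries a hydrogen. C8 carries a methylene group, and that methylene joins a benzene ring with a fluorine at the para position.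

At the reactant end, N3 has no bond to C4, and N7 has no bond to C8. On the right, the drawn product `N#CC[n:3]1[cH:4][c:8](Cc2ccc(F)cc2)[n:7][n:6]1` holds a five-membered ring of three nitrogens and two carbons. Going round that ring we meet N3, N6, N7, C8 and C4, and then N3 again. Two bonds form, N3-C4 and N7-C8. The methylene with the cyano group stays on N3, the benzyl group stays on C8, and the hydrogen stays on C4. As drawn, from left to right, this step is a 1,3-dipolar cycloaddition of an azide to an alkyne.

Let us keep both drawings in view. Now we walk along the path, and two conventions come with us. What follows is electronic energy at B3LYP-D3(BJ)/def2-SVP in the gas phase, with each barrier counted from the complex of the two partners, wherever nothing else is named. The bond orders are of Wiberg's kind, in the IAO basis and the charges are IAO charges.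

Our eyes go to the two pairs of atoms that must join, N3 with C4 and N7 with C8. Once 2% of the stretch of the path in which the bonds change lies behind, the electronic energy at B3LYP-D3(BJ)/def2-SVP in the gas phase has come to 14.3 kcal/mol above the complex of the two partners; N3-C4 measures 2.47 Å (bond order 0.08), N7-C8 measures 2.52 Å (0.07).

Where does the transition state lie? The transition state is reached at 29% of the stretch of the path in which the bonds change.

How high does it stand? The calculation gives a 20.4 kcal/mol barrier above the complex of the two partners, in electronic energy at B3LYP-D3(BJ)/def2-SVP in the gas phase. Beside that figure stands a 24.6 kcal/mol barrier above the complex of the two partners, in electronic energy at ωB97M-V/def2-TZVP//B3LYP-D3(BJ)/def2-SVP in the gas phase.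

How far have the two forming bonds come at the transition state? The two forming bonds have made 22% of their change in bond order at the transition state, on average: by that measure (under 40% early, over 60% late) it is early; where it lies on the way, in per cent of the stretch, is another measure. The path has a single stage.

Beyond the transition state, our eyes go back to N3, C4, N7 and C8. Once 74% of the stretch of the path in which the bonds change lies behind, the electronic energy at B3LYP-D3(BJ)/def2-SVP in the gas phase has come to 18.1 kcal/mol below the complex of the two partners; N3-C4 measures 1.76 Å (bond order 0.88), N7-C8 measures 1.60 Å (0.98). The path goes on beyond the point at 74% of that stretch: the energy there is still 50.1 kcal/mol above the minimum at the product end of the path. The calculation finds a reaction energy of -68.2 kcal/mol between the minima at the two ends of the path, in electronic energy at B3LYP-D3(BJ)/def2-SVP in the gas phase.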